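Look first at what sits on the reacting atoms in `CC(N)([C:9](C)=[O:4])[CH:5](N)[OH:3]`. C5 carries an amino group, the hydrogen H5 and the hydroxyl oxygen O3, which in turn holds H3. C9 is a ketone carbon: it bears a methyl group and is doubly bonded to O4. Between C5 and C9 stands one quaternary carbon with its own methyl and amino groups. Now compare the product, `CC(N)([CH:9](C)[OH:4])[C:5](N)=[O:3]`. What has to happen? H5 moves from carbon to carbon: C5-H5 breaks and C9-H5 forms. H3 moves from oxygen to oxygen: O3-H3 breaks and O4-H3 forms. On the drawing C5-O3 rises to a double bond, and C9-O4 drops to a single bond. You end with an amide at C5 and a secondary alcohol at C9. At the transition state the reacting atoms form a ring of six.

What would you guess with nothing but these drawings? A forecaster who saw no number tried it. The forecaster reasoned that the proton H3 is light and has a short way to travel. It reasoned that a proton on O4 should make C9 a better taker of hydride, and that an oxygen O3 stripped of its proton should make C5 a better giver. So the forecaster expected the oxygen-to-oxygen transfer to move ahead of the loss of H5 from C5. The forecaster pictured a single transition state, yet it expected the path to show two separated phases. The forecaster thought that the energy released overall should pull the transition state toward the reactant side, but it reasoned that the tight geometry of the hydride transfer would demand much carbon-hydrogen stretching before the top. It therefore expected a transition state in the middle of the bond changes. For the height, the forecaster argued that such a shift in a neutral molecule should be costly even with the proton's help.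

Now walk the path with me. Two conventions before anything else: by bond order is meant the Wiberg bond order in the IAO basis, by charge the IAO charge, and energies are given in electronic energy at B3LYP-D3(BJ)/def2-SVP in the gas phase, unless something else is named, and a barrier is counted from the minimum at the reactant end of the path.

Stop on the way up and look at both hydrogens, each between its two partners: at 26% of the stretch of the path in which the bonds change the electronic energy at B3LYP-D3(BJ)/def2-SVP in the gas phase is 41.7 kcal/mol above the minimum at the reactant end of the path, with C9-H5 at 1.66 Å (bond order 0.23), O4-H3 at 1.59 Å (0.15), C5-H5 at 1.40 Å (0.58), O3-H3 at 1.01 Å (0.70). Compare for yourself the two bonds to H5 with the two bonds to H3.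

Where does the top come? In the calculation the transition state comes at 39% of the stretch of the path in which the bonds change. On that location, the blind forecast that the transition state would be central does not hold: judged by how far the bond changes have come, the transition state is early.

Which hydrogen is on the move there? C5-H5 is further along than O4-H3 at the transition state, and at the transition state, O3-H3 and O4-H3 are about equally far along. Over the whole path, along the path O4-H3 and O3-H3 change together. Regarding the sequence, the blind forecast that O4-H3 would change before C5-H5 along the path does not hold: along the path C5-H5 changes before O4-H3. The forecast that the path would run in two stages does not hold: the path runs in one stage.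

Next, go to the product end and check where H5 and H3 have come to rest: at 97% of the stretch of the path in which the bonds change the electronic energy at B3LYP-D3(BJ)/def2-SVP in the gas phase is 1.2 kcal/mol above the minimum at the reactant end of the path, with C9-H5 at 1.12 Å (bond order 0.90), O4-H3 at 0.98 Å (0.73), C5-H5 at 2.06 Å (0.02), O3-H3 at 1.61 Å (0.13).

How high is the top itself? The path has a 45.4 kcal/mol barrier in electronic energy above the minimum at the reactant end of the path at B3LYP-D3(BJ)/def2-SVP in the gas phase. A single-point energy on the same geometries gives a 50.0 kcal/mol barrier in electronic energy above the minimum at the reactant end of the path at ωB97M-V/def2-TZVP//B3LYP-D3(BJ)/def2-SVP in the gas phase. As to the height, the blind forecast of 38.0 kcal/mol for the barrier in electronic energy above the minimum at the reactant end of the path at B3LYP-D3(BJ)/def2-SVP in the gas phase came out 7.4 kcal/mol too low.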